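The bonds to make and break can be read from the drawn reaction: `COC(C[CH2:7][C:4](=O)[CH:3]=[N+:8]=[N-:6])OC>>COC(C[CH2:7][CH:3]=[C:4]=O)OC.[N:8]#[N:6]`. As drawn, from left to right, this step is a Wolff rearrangement. C7-C3 is the new bond, while C7-C4 and C3-N8 are gone. The left side is one molecule, a diazo ketone with a dimethyl acetal at the other end of its chain. C4 is the carbonyl carbon, double-bonded to its oxygen and joined to C7 on one side and to the diazo carbon C3 on the other. C3 carries one hydrogen and is double-bonded to N8, which bears the formal plus charge, and N6 at the end bears the formal minus charge. C7 is a methylene carbon, tied through a second methylene to the acetal carbon with its two methoxy groups. The right side is two molecules. One is neutral dinitrogen, made of N8 and N6, with N8-N6 drawn as a triple bond. The other is a ketene, in which C7 has passed from C4 to C3. C4-C3 rises to a double bond. C3 now holds C7, one hydrogen and C4, and C4 has two double bonds, one to C3 and one to its oxygen. One set of geometries, optimised at B3LYP-D3(BJ)/def2-SVP, serves both levels; reaction energies are differences between the separate, relaxed molecules of the two sides; the comparison is of electronic energies in the gas phase. At B3LYP-D3(BJ)/def2-SVP this step's reaction energy is -20.3 kcal/mol; at ωB97M-V/def2-TZVP it is -31.3 kcal/mol: the reaction energy shifts by -11.0 kcal/mol. Within the class, over 110 counted steps, shifts run from -12.1 kcal/mol to -10.9 kcal/mol in eight cases of ten, with a median of -11.2 kcal/mol; among those counted, this step lies inside that span. With a further step of this class in hand, take 11.2 kcal/mol off the value at B3LYP-D3(BJ)/def2-SVP, and the result estimates its reaction energy at ωB97M-V/def2-TZVP; the margin is 0.9 kcal/mol, that span's farthest reach from its median; the margin is on the shift between the two levels alone, not on how accurate either level is. Applied to this step, the rule turns -20.3 kcal/mol into -31.5 kcal/mol (less 11.2 kcal/mol), where ωB97M-V/def2-TZVP gives -31.3 kcal/mol, a gap of 0.2 kcal/mol, inside the margin.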